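How can one saddle point have several barriers, and which one do I quote?

Let us start from the step itself: `COC(=O)[CH-:5][S@@+:2](C)[CH2:4][C:8](c1ccco1)=[CH2:3]>>COC(=O)[C@@H:5]([CH2:3][C:8](c1ccco1)=[CH2:4])[S:2]C`. On the left, C5 carries the negative charge and the ester group, and it is bonded to S2, which carries the positive charge and a methyl group. S2 is also bonded to C4, a methylene group attached to C8. C8 bears the furan ring and is double-bonded to C3, a methylene end. On the right of the arrow, C5 is bonded to C3 and still holds S2 and the ester group. So C3-C5 forms and C4-S2 breaks. C3-C8 drops to a single bond, and C8-C4 rises to a double bond. The step drawn here, read from left to right, is a [2,3]-sigmatropic rearrangement of an allylic sulfonium or ammonium ylide.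

Your question now divides into three. How high does the saddle point stand above the reactant? Where does that figure go when the kind of energy changes? And where does it go when the method or the surroundings change, with the same geometries?

We need a reference point for all of this. The level is ωB97M-V/def2-TZVP//B3LYP-D3(BJ)/def2-SVP in the gas phase and the energies are given in electronic energy, unless something else is named; a barrier is counted from the reactant at its lowest located minimum. On that footing, the calculation finds a 15.5 kcal/mol barrier above the reactant at its lowest located minimum, in electronic energy at ωB97M-V/def2-TZVP//B3LYP-D3(BJ)/def2-SVP in the gas phase.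

Now walk through the kinds of energy. Zero-point energy is the vibrational energy that a molecule retains even in its lowest vibrational state. Counting it, the climb comes out as a 14.2 kcal/mol barrier above the reactant at its lowest located minimum, in electronic energy with zero-point energy at ωB97M-V/def2-TZVP//B3LYP-D3(BJ)/def2-SVP in the gas phase. Enthalpy places the saddle point at a 14.1 kcal/mol barrier above the reactant at its lowest located minimum, in enthalpy at ωB97M-V/def2-TZVP//B3LYP-D3(BJ)/def2-SVP in the gas phase. The harmonic treatment of free energy yields a 13.5 kcal/mol barrier above the reactant at its lowest located minimum, in free energy (harmonic, 1 atm) at ωB97M-V/def2-TZVP//B3LYP-D3(BJ)/def2-SVP in the gas phase. Treating the low modes after Grimme brings a 14.1 kcal/mol barrier above the reactant at its lowest located minimum, in free energy (low modes after Grimme, 1 atm) at ωB97M-V/def2-TZVP//B3LYP-D3(BJ)/def2-SVP in the gas phase. The standard state comes next, with a 13.5 kcal/mol barrier above the reactant at its lowest located minimum, in free energy (harmonic, 1 M) at ωB97M-V/def2-TZVP//B3LYP-D3(BJ)/def2-SVP in the gas phase and a 14.1 kcal/mol barrier above the reactant at its lowest located minimum, in free energy (low modes after Grimme, 1 M) at ωB97M-V/def2-TZVP//B3LYP-D3(BJ)/def2-SVP in the gas phase.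

Next, hold the geometries fixed and change the method. On the geometries optimised at B3LYP-D3(BJ)/def2-SVP, the saddle point's and those of the minima on both sides, the barrier in electronic energy above the reactant at its lowest located minimum in the gas phase comes to 9.4 kcal/mol at B3LYP-D3(BJ)/def2-SVP, 9.4 kcal/mol at B3LYP-D3(BJ)/6-31G(d), 15.5 kcal/mol at ωB97X-D/def2-TZVP and 15.5 kcal/mol at ωB97M-V/def2-TZVP. Pair by pair, set against B3LYP-D3(BJ)/def2-SVP, B3LYP-D3(BJ)/6-31G(d)//B3LYP-D3(BJ)/def2-SVP moves the barrier, counted from the reactant at its lowest located minimum, by 0.0 kcal/mol, which counts as about the same, both in electronic energy in the gas phase. In the second pair, set against B3LYP-D3(BJ)/def2-SVP, ωB97X-D/def2-TZVP//B3LYP-D3(BJ)/def2-SVP raises the barrier, counted from the reactant at its lowest located minimum, by 6.1 kcal/mol, both in electronic energy in the gas phase.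

The surroundings come last, with two solvents and two continuum treatments of each. For the first solvent, at B3LYP-D3(BJ)/def2-SVP, in electronic energy, a conductor-like polarizable continuum model of acetonitrile in place of the gas phase lowers the barrier, counted from the reactant at its lowest located minimum, by 2.0 kcal/mol, and at B3LYP-D3(BJ)/def2-SVP, in electronic energy, the SMD (solvation model based on density) continuum model of acetonitrile in place of the gas phase lowers the barrier, counted from the reactant at its lowest located minimum, by 2.7 kcal/mol. For the second solvent, at B3LYP-D3(BJ)/def2-SVP, in electronic energy, a conductor-like polarizable continuum model of toluene in place of the gas phase lowers the barrier, counted from the reactant at its lowest located minimum, by 1.1 kcal/mol, and at B3LYP-D3(BJ)/def2-SVP, in electronic energy, the SMD (solvation model based on density) continuum model of toluene in place of the gas phase lowers the barrier, counted from the reactant at its lowest located minimum, by 1.8 kcal/mol.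

That leaves the other end of the path, where S2 carries only the methyl group and C5, and the two charges drawn on the left are gone. The step has a reaction energy of -41.1 kcal/mol between the minima at the two ends of the path, in electronic energy at B3LYP-D3(BJ)/def2-SVP in the gas phase. The path shows a reaction energy of -40.4 kcal/mol between the minima at the two ends of the path, in electronic energy at ωB97M-V/def2-TZVP//B3LYP-D3(BJ)/def2-SVP in the gas phase.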